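The hydrogen member: `[CH:4]#[N+:9][S-:2].CC[C:3](C=O)=[CH2:5]>>CC[C@@:3]1(C=O)[S:2][N:9]=[CH:4][CH2:5]1`. The difluoromethyl member: `FC(F)[C:4]#[N+:9][S-:2].CC[C:3](C=O)=[CH2:5]>>CC[C@@:3]1(C=O)[S:2][N:9]=[C:4](C(F)F)[CH2:5]1`. The pair shown is made of two reactions of a single class: each time, from left to right as drawn, a 1,3-dipolar cycloaddition of a nitrile sulfide to an alkene.

Same in both: the alkene on the left-hand side, `[CH2:5]=[C:3](C=O)CC`, with its methylene end C5 double-bonded to C3. Its partner on that side is the nitrile sulfide, `[CH:4]#[N+:9][S-:2]` in the hydrogen member and `FC(F)[C:4]#[N+:9][S-:2]` in the difluoromethyl member: a chain of C4, N9 and S2, with C4-N9 drawn triple, a formal positive charge on N9 and a formal negative charge on S2. The right-hand side of each is one molecule, `CC[C@:3]1(C=O)[CH2:5][CH:4]=[N:9][S:2]1` for the hydrogen member and `CC[C@:3]1(C=O)[CH2:5][C:4](C(F)F)=[N:9][S:2]1` for the difluoromethyl member. Each has a five-membered ring. Going round it: C3, S2, N9, C4, C5, and back to C3.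

Note for later: two bonds are new on the right, C4-C5 and S2-C3. No bond between two atoms is gone outright. C5-C3 drops to a single bond. C4-N9 is triple on the left and double on the right, and the formal charges on N9 and S2 are gone.

The one changed group is the one on C4: hydrogen in the hydrogen member, difluoromethyl in the difluoromethyl member. On the left it sits on the triple-bonded carbon C4, and on the right on the ring carbon C4, which has the new bond to C5 and the double bond to N9. On each side, then, the group sits directly on an atom whose bonds change.

A difference of 1.0 kcal/mol or less is too close to call; above that, the lower reaction energy is the more negative or less positive one; what is compared throughout is the electronic reaction energy in the gas phase; the structures of reactants and products were optimised once, at B3LYP-D3(BJ)/def2-SVP, and both levels use them; a reaction energy is, for both members, the difference between the separate, relaxed molecules of the two sides, left-hand side subtracted from right-hand side. The reaction energies at M06-2X/def2-TZVP are -45.7 kcal/mol (the hydrogen member) and -51.9 kcal/mol (the difluoromethyl member), so that the difluoromethyl member lies 6.2 kcal/mol lower. Taken at ωB97M-V/def2-TZVP, the reaction energy is -51.0 kcal/mol in the hydrogen member's case and -57.7 kcal/mol in the difluoromethyl member's; the difference comes to 6.7 kcal/mol, and the lower value belongs to the difluoromethyl member. The difluoromethyl member's reaction energy less the hydrogen member's equals the energy of an exchange on paper, in which the difluoromethyl member's reaction runs forwards and the hydrogen member's backwards. As the level changes, the hydrogen member's reaction energy shifts by -5.3 kcal/mol, the difluoromethyl member's by -5.8 kcal/mol; that takes the difference from -6.2 kcal/mol to -6.7 kcal/mol: a change of 0.5 kcal/mol. In this class, where 1,143 pairs of 638 reactions are counted, this change of level shifts a reaction energy by 6.0 kcal/mol and the difference within a pair by 0.4 kcal/mol, median sizes; in eight pairs out of ten the difference changes by at most 0.8 kcal/mol; ranking is possible at M06-2X/def2-TZVP for 896 pairs: at ωB97M-V/def2-TZVP the ranking comes out the same in 829, opposite in none, too close to call in 67; this pair is one of the pairs counted for the class. Looking ahead to the next pair of this class, estimate the difference at ωB97M-V/def2-TZVP by the one at M06-2X/def2-TZVP; eight times out of ten the two lie within 0.8 kcal/mol; the ranking is kept in 829 of 896 ranked pairs; for a single reaction energy the median shift is 6.0 kcal/mol: at least twice a difference's 0.4 kcal/mol; the accuracy of either level is not what these counts test. In this pair the difference changes by 0.5 kcal/mol, within the rule's 0.8 kcal/mol; the difluoromethyl member stays the lower member, at M06-2X/def2-TZVP and at ωB97M-V/def2-TZVP.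

How often such an estimate holds was counted on some computed cases of the class; for further cases it may hold less often.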